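I keep meeting several numbers for the barrier of one saddle point: what does "the barrier" mean?

Start with the bonds to be made and broken, in the reaction as drawn, `CS[C:8]#[CH:2].C1CO[BH:5]O1>>CS/[CH:8]=[CH:2]/[B:5]1OCCO1`. C2-B5 forms, C8-H5 forms and B5-H5 breaks. C2-C8 is drawn triple on the left and double on the right. As drawn, from left to right, this step is a hydroboration of an alkyne by a free monomeric borane, boron and hydrogen adding to one side over four centres.

Two questions are open. How high does the saddle point stand above the two starting molecules? And what becomes of that height when we exchange the kind of energy, or the level of theory on the very same geometries?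

Any height needs a convention: unless something else is named, barriers are counted from the separated molecules and given in electronic energy, in the gas phase, at ωB97M-V/def2-TZVP//B3LYP-D3(BJ)/def2-SVP. Our starting point is the bare electronic energy, where the step has a 33.0 kcal/mol barrier above the separated molecules, in electronic energy at ωB97M-V/def2-TZVP//B3LYP-D3(BJ)/def2-SVP in the gas phase.

Now take zero-point energy into the count, and the step has a 32.6 kcal/mol barrier above the separated molecules, in electronic energy with zero-point energy at ωB97M-V/def2-TZVP//B3LYP-D3(BJ)/def2-SVP in the gas phase.

The enthalpy of activation is the difference in enthalpy between the saddle point and the separated molecules, with the thermal energy of both included at a given temperature. As enthalpy, the climb comes to a 32.1 kcal/mol barrier above the separated molecules, in enthalpy at ωB97M-V/def2-TZVP//B3LYP-D3(BJ)/def2-SVP in the gas phase.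

Free energy comes next, with the harmonic treatment, and the calculation reports a 44.4 kcal/mol barrier above the separated molecules, in free energy (harmonic, 1 atm) at ωB97M-V/def2-TZVP//B3LYP-D3(BJ)/def2-SVP in the gas phase. Treat the low modes after Grimme, and the figure is a 44.9 kcal/mol barrier above the separated molecules, in free energy (low modes after Grimme, 1 atm) at ωB97M-V/def2-TZVP//B3LYP-D3(BJ)/def2-SVP in the gas phase.

Now the standard state. With the harmonic treatment again, the step shows a 42.5 kcal/mol barrier above the separated molecules, in free energy (harmonic, 1 M) at ωB97M-V/def2-TZVP//B3LYP-D3(BJ)/def2-SVP in the gas phase. With the low modes after Grimme on that same standard state, the step shows a 43.0 kcal/mol barrier above the separated molecules, in free energy (low modes after Grimme, 1 M) at ωB97M-V/def2-TZVP//B3LYP-D3(BJ)/def2-SVP in the gas phase.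

Now hold the geometries fixed and vary the level of theory. The barrier in electronic energy above the separated molecules in the gas phase, always with the saddle point and the minima on both sides as optimised at B3LYP-D3(BJ)/def2-SVP, comes to 30.5 kcal/mol at B3LYP-D3(BJ)/def2-SVP, 36.8 kcal/mol at B3LYP/6-31G(d), 33.1 kcal/mol at ωB97X-D/6-311+G(d,p) and 33.0 kcal/mol at ωB97M-V/def2-TZVP. Set against the level of the geometry itself, going from B3LYP-D3(BJ)/def2-SVP to B3LYP/6-31G(d)//B3LYP-D3(BJ)/def2-SVP, in electronic energy in the gas phase, raises the barrier, counted from the separated molecules, by 6.3 kcal/mol. Likewise, going from B3LYP-D3(BJ)/def2-SVP to ωB97X-D/6-311+G(d,p)//B3LYP-D3(BJ)/def2-SVP, in electronic energy in the gas phase, raises the barrier, counted from the separated molecules, by 2.6 kcal/mol.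

Where does the step lead? It leads to `CS/C=C/B1OCCO1`. The step shows a -49.0 kcal/mol reaction energy between the minima at the two ends of the path, in electronic energy at B3LYP-D3(BJ)/def2-SVP in the gas phase. It also shows a -47.1 kcal/mol reaction energy between the minima at the two ends of the path, in electronic energy at ωB97M-V/def2-TZVP//B3LYP-D3(BJ)/def2-SVP in the gas phase.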